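Which groups sit on the reacting atoms of `C[S@@:4](=[N:8]C(=O)c1ccco1)[C:3](C)(C)[CH3:1]>>C[S:4][NH:8]C(=O)c1ccco1.C[C:3](C)=[CH2:1]`? On the left, S4 carries a methyl group and C3, and a double bond joins it to N8. S4 is drawn with a defined configuration. N8 bears a carbonyl group, and the carbonyl carbon is joined to a furan ring at the ring carbon next to the ring oxygen. C3 carries two methyl groups besides S4 and C1. C1 is a methyl carbon too, and H1 is one of its three hydrogens.

As drawn, from left to right, this step is a syn elimination of a sulfilimine over five centres, the nitrogen taking the beta hydrogen, giving an alkene and a sulfenamide.

What stands on the right? Two molecules stand there. The sulfenamide `C[S:4][NH:8]C(=O)c1ccco1` has S4 between its methyl group and N8, joined to N8 by a single bond, and N8 bears the former H1 and the carbonyl group. The alkene `C[C:3](C)=[CH2:1]` has C3 carrying two methyl groups and C1 as a methylene end.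

Which bonds differ between the two sides? H1-N8 is new on the product side. H1-C1 and C3-S4 are gone. C1-C3 rises to a double bond.

The energies are electronic, in the gas phase; each reaction energy is taken between the separate, relaxed molecules of the two sides; one set of geometries, optimised at B3LYP-D3(BJ)/def2-SVP, serves both levels. From M06-2X/def2-TZVP to ωB97M-V/def2-TZVP this step's reaction energy goes from -1.1 kcal/mol to 0.4 kcal/mol; that is a shift of +1.5 kcal/mol; the reaction energy's sign turns between the two levels. Over 95 counted steps of this class, shifts run from +0.6 kcal/mol to +1.4 kcal/mol in eight cases of ten, with a median of +1.0 kcal/mol; this step, one of those counted, lies over that span. For a further step in this class, the class's rule gives that step's reaction energy at ωB97M-V/def2-TZVP as the one at M06-2X/def2-TZVP plus 1.0 kcal/mol, allowing 0.4 kcal/mol (how far that span reaches from its median); such a margin covers the move from one level to the other and says nothing of the error left at the second. For this step the rule yields -1.1 kcal/mol plus 1.0 kcal/mol, that is -0.1 kcal/mol; the value computed at ωB97M-V/def2-TZVP is 0.4 kcal/mol; the difference, 0.5 kcal/mol, is outside the margin; taken over unchanged, the value at M06-2X/def2-TZVP would lie 1.5 kcal/mol from the one at ωB97M-V/def2-TZVP.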